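`COC(=O)[N-:3]/[N+:9](C)=[N:2]/C.COC(=O)[CH:4]=[CH2:1]>>COC(=O)[N:3]1[N:9](C)[N:2](C)[CH2:1][C@@H:4]1C(=O)OC`

`COC(=O)[N-:3]/[N+:9](C)=[N:2]/C.C[Se][CH:4]=[CH2:1]>>COC(=O)[N:3]1[N:9](C)[N:2](C)[CH2:1][C@H:4]1[Se]C`

One class holds both reactions shown: taken from left to right as drawn, either one is a 1,3-dipolar cycloaddition of an azimine to an alkene.

The single change between the two reactions is the group on C4: the methoxycarbonyl member carries a methoxycarbonyl group there, the methylseleno member a methylseleno group, bound to C4 through selenium. On the left-hand side of each reaction stand two separate molecules. One is the same azimine in both members, an open chain of three nitrogen atoms, N3, N9 and N2. N3 bears a methoxycarbonyl group of its own and a formal negative charge, N9 bears a methyl group and a formal positive charge, and N2 bears a methyl group and is joined to N9 by a double bond. The other molecule is the alkene, with its double bond C1-C4 between a methylene end, C1, and C4, which holds the varied group. On the right-hand side of each reaction stands one molecule, a neutral ring of five atoms: N3, N9, N2, C1 and C4. Two bonds form in both members: N2-C1 and N3-C4. N2-N9 drops to a single bond, and C1-C4 drops to a single bond. The formal charges of the azimine are gone from the right-hand side. The varied group sits directly on C4, an atom whose bonds change: on the left-hand side at one end of the double bond, on the right-hand side on the ring carbon bonded to N3 and C1.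

The four numbers rest on the structures optimised at B3LYP-D3(BJ)/def2-SVP, on which the harmonic frequencies are computed at the same level; lower means more negative or less positive, and a lower member is named only where the two differ by more than 1.0 kcal/mol; the four reaction energies are computed at B3LYP-D3(BJ)/def2-SVP for the gas phase; one definition serves both members: right-hand side less left-hand side, taken between the separate, relaxed molecules of the two sides; free energy is meant at 298.15 K, with each molecule as an ideal gas at 1 atm; both reactions join two molecules into one; the entropy lost with the free motion of two molecules enters only the free energy, with a plus sign. For the reaction energy in electronic energy the calculation returns -46.7 kcal/mol for the methoxycarbonyl member and -45.8 kcal/mol for the methylseleno member: too close to call, the difference being 0.9 kcal/mol. The methoxycarbonyl member has a reaction energy of -29.4 kcal/mol in free energy, the methylseleno member one of -28.3 kcal/mol: the methoxycarbonyl member is lower in reaction energy by 1.1 kcal/mol. The difference, the methylseleno member's reaction energy less the methoxycarbonyl member's, is what a formal exchange would cost or give: the methylseleno member's reaction forwards together with the methoxycarbonyl member's backwards. From electronic energy to free energy, +17.3 kcal/mol is the shift of the methoxycarbonyl member's reaction energy and +17.5 kcal/mol that of the methylseleno member's; the difference was +0.9 kcal/mol and becomes +1.1 kcal/mol: a change of 0.2 kcal/mol. For 289 pairs from 214 reactions of the class, signs aside, the median is 19.2 kcal/mol for a reaction energy's shift and 0.6 kcal/mol for a difference's change, and 1.0 kcal/mol bounds the change in eight pairs out of ten; of 224 pairs with a lower member in electronic energy, that member is still the lower in free energy in 208, the other one in none, and the call is too close in 16; this pair was itself counted. If the pair is a new one of this class, the difference in electronic energy serves as the estimate in free energy, to within 1.0 kcal/mol eight times out of ten; the ranking is kept in 208 of 224 ranked pairs; single reaction energies are shifted at least twice as much, 19.2 kcal/mol against 0.6 kcal/mol in the median; agreement between the two settings is counted; the accuracy of the harmonic treatment is a separate matter. In this pair the difference changes by 0.2 kcal/mol, within the rule's 1.0 kcal/mol; no ranking can be given in electronic energy; in free energy the methoxycarbonyl member is the lower.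

How often such an estimate holds was counted on some computed cases of the class; for further cases it may hold less often.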